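Which of the two alkene carbons ends up bonded to sulfur when these two molecules meet, and how high is the barrier for each choice?

Start with what is drawn, before any energy. In `C[C:4]#[N+:2][S-:7]` the chain runs from C4 through N2 to S7. C4 carries a methyl group, and S7 at the other end carries nothing at all. In `C[C:5](C)=[CH:8]c1ncco1` the double bond joins C5 and C8. C5 carries two methyl groups. C8 carries one hydrogen and the oxazole ring.

Each end of the chain has to bond to one alkene carbon, and there are exactly two ways to pair them. Both pairings give a five-membered ring. The two paths are named by where the alkene carbon with its two methyl groups lands. On the methyl-bearing carbon at carbon path, C4-C5 forms and S7-C8 forms, as in `C[C:4]#[N+:2][S-:7].C[C:5](C)=[CH:8]c1ncco1>>C[C:4]1=[N:2][S:7][C@H:8](c2ncco2)[C:5]1(C)C`. On the methyl-bearing carbon at sulfur path, C4-C8 forms and S7-C5 forms, as in `C[C:4]#[N+:2][S-:7].C[C:5](C)=[CH:8]c1ncco1>>C[C:4]1=[N:2][S:7][C:5](C)(C)[C@@H:8]1c1ncco1`. In each case C5-C8 drops to a single bond, and C4-N2 drops from a triple to a double bond. On the carbon path, C4 and C5 are neighbours in the ring. On the sulfur path, C8 lies between them.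

What would one expect from these structures alone? The forecaster reasoned that C4 would be the stiffer end and would make the shorter bond. It reasoned that a methyl-bearing carbon approaching C5 would meet two methyl groups at short range. The forecaster thought that sulfur with its long bonds and no substituent would tolerate C5 as a neighbour. The forecaster reasoned that the two methyl groups would push electron density toward C8, and that the oxazole ring would conjugate with the alkene. C8 should then suit the electrophilic carbon end, and sulfur should pair with C5. The forecaster expected that these two influences would reinforce each other. The forecaster expected that the methyl-bearing carbon at sulfur path would have the lower barrier, and it guessed a size for the gap between the two barriers.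

Energies are given in electronic energy at ωB97M-V/def2-TZVP//B3LYP-D3(BJ)/def2-SVP in the gas phase, unless something else is named, and a barrier is counted from the separated molecules. For the order of the two barriers, the blind forecast that the methyl-bearing carbon at sulfur path would have the lower barrier holds: the barrier in electronic energy above the separated molecules at ωB97M-V/def2-TZVP//B3LYP-D3(BJ)/def2-SVP in the gas phase on the methyl-bearing carbon at sulfur path, 10.3 kcal/mol, is lower than that on the methyl-bearing carbon at carbon path, 13.3 kcal/mol. The blind forecast of 4.0 kcal/mol for the gap by which the methyl-bearing carbon at sulfur path would lie below the other, both barriers taken in electronic energy above the separated molecules at ωB97M-V/def2-TZVP//B3LYP-D3(BJ)/def2-SVP in the gas phase, came out 1.0 kcal/mol too large, which counts as a hit.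

Now walk each path up to its transition state. How far have the two new bonds come there? Bond orders are Wiberg bond orders in the IAO basis and charges are IAO charges, at B3LYP-D3(BJ)/def2-SVP. Take the carbon path now: C4-C5 has made 34% of its change in bond order at the transition state of the methyl-bearing carbon at carbon path, and S7-C8 has made 25% of its change in bond order. In the rival structure, C4-C8 has made 30% of its change in bond order at the transition state of the methyl-bearing carbon at sulfur path, and S7-C5 has made 34% of its change in bond order. At the transition state of the methyl-bearing carbon at sulfur path, S7-C5 and C4-C8 are about equally far along. Setting the two paths side by side, the transition state is early in both paths.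

With both transition states in view, come back to the fork. The methyl-bearing carbon at sulfur path is favoured over the methyl-bearing carbon at carbon path, of the paths computed, and the barrier in electronic energy above the separated molecules at ωB97M-V/def2-TZVP//B3LYP-D3(BJ)/def2-SVP in the gas phase of the methyl-bearing carbon at carbon path lies 3.0 kcal/mol above that of the methyl-bearing carbon at sulfur path.

What about the charges at these two structures? Begin at C4: the charge on C4 at the transition state of the methyl-bearing carbon at sulfur path, 0.15 e, is more positive than that at the transition state of the methyl-bearing carbon at carbon path, 0.12 e. At the sulfur end, the charge on S7 at the transition state of the methyl-bearing carbon at sulfur path, 0.01 e, and that at the transition state of the methyl-bearing carbon at carbon path, 0.02 e, are about the same. On the sulfur path the alkene carbons carry a charge of -0.22 e on C8 at the transition state of the methyl-bearing carbon at sulfur path and a charge of 0.06 e on C5. On the carbon path they carry a charge of -0.17 e on C8 at the transition state of the methyl-bearing carbon at carbon path and a charge of 0.02 e on C5.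

Beyond the transition states lie the two rings themselves. The reaction energy in electronic energy between the separate, relaxed molecules of the two sides at ωB97M-V/def2-TZVP//B3LYP-D3(BJ)/def2-SVP in the gas phase on the methyl-bearing carbon at sulfur path, -46.3 kcal/mol, is lower than that on the methyl-bearing carbon at carbon path, -44.6 kcal/mol. Finally, the barrier in electronic energy above the separated molecules at B3LYP-D3(BJ)/def2-SVP in the gas phase on the methyl-bearing carbon at carbon path, 7.8 kcal/mol, is higher than that on the methyl-bearing carbon at sulfur path, 6.2 kcal/mol.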